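Bonds to track in `CCOC(=O)[C@@H]1C[C@H]2[C@H](CCCC[C@@H]2[OH:9])N1S(=O)(=O)c1ccc(C)cc1.CN(C)c1cc[n+:1]([C:2](C)=O)cc1.CC(=O)[O-:7]>>CCOC(=O)[C@@H]1C[C@H]2[C@H](CCCC[C@@H]2[O:9][C:2](C)=O)N1S(=O)(=O)c1ccc(C)cc1.CC(=O)[OH:7].CN(C)c1cc[n:1]cc1`: O9-C2 and H9-O7 form, C2-N1 and O9-H9 break. As drawn, the step is an acyl transfer from an acyl pyridinium ion to an alcohol, with a carboxylate taking the proton.

Notes on the left side of the arrow. In the substrate, a five-membered ring holding the sulfonylated nitrogen is fused to a seven-membered all-carbon ring. That nitrogen carries a para-tolylsulfonyl group, and an ethyl ester group sits on the ring carbon next to it. The hydroxyl group sits on the all-carbon ring, on a carbon next to a ring fusion. Its oxygen is O9 and its hydrogen is H9. In the acetyl dimethylaminopyridinium, C2 is the acetyl carbonyl carbon, bonded to a methyl group, the carbonyl oxygen and the ring nitrogen N1. N1 bears the formal positive charge, and a dimethylamino group sits para to it. The acetate bears its formal negative charge on O7 as drawn.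

Right side of the arrow: O9 is bonded to C2 in the product ester, the former H9 sits on O7 in acetic acid, and N1 is a neutral pyridine nitrogen.

Open questions. How long are O9-C2 and C2-N1 at the transition state? Where does H9 sit between O9 and O7 there?

The saddle point shows an O9-C2 distance of 1.94 Å and H9-O7 at 1.20 Å and C2-N1 at 1.52 Å and O9-H9 at 1.21 Å at the transition state. Each length needs a yardstick. The reactants supply C2-N1 measuring 1.46 Å at the path's start and O9-H9 measuring 0.99 Å in the path's first minimum. The products supply O9-C2 measuring 1.37 Å at the end of the path and H9-O7 measuring 0.98 Å at the path's product end.

A note for later reading: GFN2-xTB gave the bond orders, of Wiberg's kind. How far has each bond changed at the transition state? Around C2, the calculation gives a bond order of 0.34 for O9-C2 at the saddle beside a bond order of 0.83 for C2-N1. Around H9, the same structure has a bond order of 0.43 for H9-O7 beside a bond order of 0.40 for O9-H9.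

Remaining questions: how large is the barrier, and where does the step finish?

Behind both energies and geometries stands a neural network potential named OrbMol v2. The potential stands in for ωB97M-V with def2-TZVPD. A small network trained on like steps at the potential's target DFT level corrected each electronic energy. Barriers are counted from the path's first minimum, in gas-phase electronic energy; at the start of the path the molecules lie together as one complex. The computation yields a 6.9 kcal/mol barrier. Across the step stands a reaction energy of -20.0 kcal/mol between the path's two minima, where the products lie together as one complex. The start is one located arrangement of the partners, in one conformer, which need not be the lowest. The electronic energies include no zero-point energy, while a hydrogen moves in this step. The path ends with the pyridine off the carbon, and a shallow adduct in between cannot be ruled out at the reference level.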